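`C[N:10]1[C:1](=[O:2])[C:6](=[O:7])[C:3](C(=O)C(F)(F)F)=[C:9]1C(F)(F)F>>C/[N:10]=[C:9](\C(F)(F)F)[C:3](C(=O)C(F)(F)F)=[C:6]=[O:7].[C-:1]#[O+:2]`

`CC(=O)N(C)[C:3]1=[C:9](C(F)(F)F)[N:10](C)[C:1](=[O:2])[C:6]1=O>>CC(=O)N(C)[C:3](/[C:9](C(F)(F)F)=[N:10]/C)=[C:6]=O.[C-:1]#[O+:2]`

Each of the two reactions drawn here, read from left to right, is a loss of carbon monoxide from a pyrrole-2,3-dione to an imidoylketene.

What stays the same in both reactions: a five-membered ring of one nitrogen and four carbons, with two neighbouring carbonyl groups. N10 carries a methyl group and is bonded to C1 and C9. C1 carries O2 and is bonded to C6, C6 carries its own carbonyl oxygen and is bonded to C3, and C3 is double-bonded to C9, which carries a trifluoromethyl group. The bond changes are the same in the two members. N10-C1 breaks, C1-C6 breaks, and no new bond forms between separate atoms. N10-C9 rises to a double bond, C3-C9 drops to a single bond, C6-C3 rises to a double bond, and C1-O2 rises to the triple bond of carbon monoxide.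

The one changed group sits on C3. In the trifluoroacetyl member it is a trifluoroacetyl group, bonded to C3 through its carbonyl carbon. In the acetyl(methyl)amino member it is a nitrogen carrying a methyl and an acetyl group, bonded to C3 through that nitrogen. As drawn, C3 neither gains nor loses a bond partner; it is an end of both C6-C3 and C3-C9, and it stands next to C6, which loses its bond to C1.

Each member gives carbon monoxide, made of C1 and O2, and an open-chain imidoylketene. In that chain, C6 is the central ketene carbon, double-bonded to C3 and to its oxygen. C9 keeps its trifluoromethyl group and is double-bonded to N10, which keeps its methyl group.

All barriers here are electronic energies from one level, B3LYP-D3(BJ)/def2-SVP; the two barriers have the same kind of zero: the reactant at its lowest located minimum; a gap is called only where it is larger than 1.0 kcal/mol; the energies in both media rest on the geometries optimised in the gas phase.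

For the trifluoroacetyl member the barrier in the gas phase is 42.3 kcal/mol, for the acetyl(methyl)amino member it is 49.8 kcal/mol; between the two lies a gap of 7.5 kcal/mol, the trifluoroacetyl member being the lower.

The trifluoroacetyl member comes to a barrier of 46.6 kcal/mol in a conductor-like polarizable continuum model of acetonitrile, the acetyl(methyl)amino member to one of 53.2 kcal/mol; the trifluoroacetyl member's is the lower by 6.6 kcal/mol.

Set against the gas phase, the conductor-like model of acetonitrile moves the trifluoroacetyl member's barrier by +4.3 kcal/mol and the acetyl(methyl)amino member's by +3.4 kcal/mol; the gap between the two, counted as the acetyl(methyl)amino member's barrier less the trifluoroacetyl member's, changes from +7.5 kcal/mol to +6.6 kcal/mol, by 0.9 kcal/mol.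

Across 218 counted pairs of 155 reactions in this class, a gap moves by 0.6 kcal/mol in the median where a barrier moves by 5.0 kcal/mol (sizes alone), and by 1.5 kcal/mol or less in eight pairs of ten; counted over the 152 pairs whose gap is called in the gas phase: the same order in the conductor-like model of acetonitrile in 138, the other order in none, too close to call in 14; this pair is one of those counted.

When a further pair of the class is taken up, what the gap is in the gas phase serves as the estimate in the conductor-like model of acetonitrile, and eight of ten stay within 1.5 kcal/mol of that; a barrier by itself moves by 5.0 kcal/mol in the median, at least twice as far as a gap (0.6 kcal/mol); what is counted is what the change of medium does to a pair's gap, not the error of the continuum model.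

Worked on this pair: a move of 0.9 kcal/mol, within the allowance of 1.5 kcal/mol; and the order stands: the lower barrier is the trifluoroacetyl member's in the gas phase and in the conductor-like model of acetonitrile.

How often such an estimate holds was counted on some computed cases of the class; for further cases it may hold less often.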